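`Br[C:5]#[N+:6][O-:4].C/[CH:3]=[CH:9]/c1cccc(Cl)c1`

Five atoms make up the ring in which the bonds change at the transition state: C5, N6, O4, C9 and C3. Three of them come from one partner and two from the other. The reaction as drawn is `Br[C:5]#[N+:6][O-:4].C/[CH:3]=[CH:9]/c1cccc(Cl)c1>>C[C@@H:3]1[C:5](Br)=[N:6][O:4][C@H:9]1c1cccc(Cl)c1`.

As drawn, from left to right, this step is a 1,3-dipolar cycloaddition of a nitrile oxide to an alkene.

One partner, `[O-:4][N+:6]#[C:5]Br`, is a chain of four heavy atoms: a bromine on C5, C5 joined by a triple bond to N6, and N6 joined to O4. As drawn, N6 carries a positive formal charge and O4 a negative one. The other partner, `C/[CH:3]=[CH:9]/c1cccc(Cl)c1`, holds the double bond C3-C9. C3 bears a methyl group and a hydrogen, and C9 bears a hydrogen and a benzene ring with a chlorine on it. The product is `C[C@@H]1C(Br)=NO[C@H]1c1cccc(Cl)c1`.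

Reading the two sides against each other, C5 ends up bonded to C3, and O4 ends up bonded to C9. Two bonds form, C5-C3 and O4-C9, and C3-C9 drops to a single bond. C5-N6 is drawn triple on the left and double on the right. The bromine stays on C5, the methyl group on C3 and the chlorinated ring on C9.

Here the level is B3LYP-D3(BJ)/def2-SVP in the gas phase, energies are told in electronic energy and a barrier is measured from the complex of the two partners, save where something else is named. Bond orders are Wiberg bond orders in the IAO basis and charges are IAO charges.

Where on the path does the transition state lie? The transition state comes at 23% of the stretch of the path in which the bonds change. The atoms to look at there are C5 with C3 and O4 with C9: 23% into the stretch of the path in which the bonds change, the electronic energy at B3LYP-D3(BJ)/def2-SVP in the gas phase stands at 12.1 kcal/mol above the complex of the two partners; C5-C3 is 2.24 Å long (bond order 0.26), O4-C9 is 2.51 Å long (0.15).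

How high is the climb to that transition state? The calculation gives a 12.1 kcal/mol barrier above the complex of the two partners, in electronic energy at B3LYP-D3(BJ)/def2-SVP in the gas phase. Beside it stands a 15.7 kcal/mol barrier above the complex of the two partners, in electronic energy at ωB97M-V/def2-TZVP//B3LYP-D3(BJ)/def2-SVP in the gas phase.

How far along their change do the two forming bonds stand at the transition state? At the transition state the two forming bonds stand, on average, at 22% of their change in bond order; under 40% counts as early and over 60% as late, so it is early; the per cent of the stretch measures something else, the place on the way.

Do C5-C3 and O4-C9 change together, or one after the other? Along the path O4-C9 lags behind C5-C3. In figures, C5-C3 is half changed at 37% of the stretch of the path in which the bonds change, and O4-C9 is half changed at 58% of that stretch. The path runs in one stage.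

Then C5-C3 and O4-C9 are the bonds to look at again: 76% into the stretch of the path in which the bonds change, the electronic energy at B3LYP-D3(BJ)/def2-SVP in the gas phase stands at 18.2 kcal/mol below the complex of the two partners; C5-C3 is 1.57 Å long (bond order 0.93), O4-C9 is 1.95 Å long (0.62). From the point at 76% of that stretch the energy has 22.4 kcal/mol yet to fall to the minimum at the product end of the path. The step as a whole comes to a -40.6 kcal/mol reaction energy between the minima at the two ends of the path, in electronic energy at B3LYP-D3(BJ)/def2-SVP in the gas phase. With the geometries unchanged, a better level, ωB97M-V/def2-TZVP, gives this step a reaction energy of -50.7 kcal/mol.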